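On seeing `C[C@@H:1](c1cccnc1)/[CH:5]=[CH:2]\[CH:7]=[CH2:6]` and `C/[C:1](c1cccnc1)=[CH:5]\[CH:2]=[CH:7]/[CH3:6]`, the forecaster thought of a hydrogen shift across a diene, with H1 passed from one end of a five-carbon chain to the other. The drawn structures show what has to happen. H1 stands on C1, a carbon that also bears a methyl group and a pyridyl ring. H1-C1 breaks and H1-C6 forms at the terminal methylene carbon. In between, C1-C5 rises to a double bond, C5-C2 drops to a single bond, C2-C7 rises to a double bond and C7-C6 drops to a single bond.

The forecaster reasoned that the cis arrangement about C5-C2 would bring C1 and C6 close enough for the transfer. It reasoned that the carbon-hydrogen bond to be broken, tertiary and next to the pi system, should already be weakened. The forecaster argued that the pyridyl ring could stabilise the delocalised character developing at C1 at the saddle point. The forecaster judged that the product, with C1 conjugated to the new double bond and to the ring, should lie below the reactant. The forecaster concluded that both effects would bring the barrier below that of an unsubstituted pentadiene shift. For the geometry, the forecaster pictured the hydrogen close to midway between its two carbons, with both partial bonds stretched. The forecaster reasoned that the release of energy should shift the saddle point slightly toward the reactant, so that the breaking bond was expected to be the shorter of the two. Its guess for the look of the transition state was central.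

Now the computed geometry. The optimised saddle point has H1-C6 measuring 1.44 Å at the transition state, against H1-C6 measuring 1.10 Å at the product end of the path. For this bond, the blind forecast of 1.47 Å for H1-C6 at the transition state was 0.03 Å too long, which counts as a hit. The bond on the other side of the hydrogen appears with H1-C1 measuring 1.43 Å, against H1-C1 measuring 1.10 Å at the reactant end of the path. The blind forecast of 1.38 Å for H1-C1 at the transition state was 0.05 Å too short, which counts as a hit. The vibrational analysis yields a single imaginary frequency of 1583i cm-1.

The height of the saddle point needs a convention: the level is M06-2X/def2-TZVP//B3LYP-D3(BJ)/def2-SVP in the gas phase and the energies are given in electronic energy, unless something else is named; a barrier is counted from the reactant at its lowest located minimum. The calculation finds a barrier of 36.4 kcal/mol in electronic energy above the reactant at its lowest located minimum at M06-2X/def2-TZVP//B3LYP-D3(BJ)/def2-SVP in the gas phase. On the energy, the blind forecast of 32.0 kcal/mol for the barrier in electronic energy above the reactant at its lowest located minimum at M06-2X/def2-TZVP//B3LYP-D3(BJ)/def2-SVP in the gas phase was 4.4 kcal/mol too low.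

There remains the question of how far the two bonds to H1 have come. Here bond orders are Wiberg bond orders in the IAO basis and charges are IAO charges, at B3LYP-D3(BJ)/def2-SVP. The hydrogen carries an H1-C6 bond order of 0.46 at the transition state and an H1-C1 bond order of 0.45. By this count, on average the two forming and breaking bonds stand at 49% of their change in bond order. As to the position of the saddle point along the path, the blind forecast that the transition state would be central holds: this is a central transition state.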